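In `C[C:7](=[CH2:9])[CH:3]=[O:8].C1C[CH:4]=[CH:2]O1>>C[C:7]1=[CH:3][O:8][C@H:2]2OCC[C@H:4]2[CH2:9]1` two bonds have to be made, C9-C4 and O8-C2, and four bonds already there change their order: C7-C3, C9-C7, C3-O8 and C4-C2. As drawn, from left to right, this step is a hetero-Diels-Alder reaction of a heterodiene with an alkene.

The heterodiene `[CH2:9]=[C:7](C)[CH:3]=[O:8]` is an aldehyde. Its four reacting atoms run in a chain: C9, C7, C3, O8. C9 is a methylene end, double-bonded to C7. C7 carries a methyl group and is joined by a single bond to C3. C3 is the aldehyde carbon, with one hydrogen, and O8 is its carbonyl oxygen. The alkene `[CH:4]1=[CH:2]OCC1` is a five-membered ring holding one oxygen. Its double bond C4-C2 lies inside the ring, and each of these two carbons bears one hydrogen. C2 is bonded directly to the ring oxygen. C4 is bonded to a ring methylene group, and a second methylene group joins that one to the ring oxygen.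

The two ends of the heterodiene meet the two ends of the alkene: the methylene end C9 goes to C4, and the carbonyl oxygen O8 goes to C2, the carbon that carries the ring oxygen. C9-C7 drops to a single bond, C3-O8 drops to a single bond, and C4-C2 drops to a single bond. C7-C3 rises to a double bond.

The product `C[C:7]1=[CH:3][O:8][C@H:2]2OCC[C@H:4]2[CH2:9]1` has a new six-membered ring, built from C7, C3, O8, C2, C4 and C9, which shares the C4-C2 bond with the original five-membered ring. C2 now bears two oxygens, O8 and the ring oxygen, along with one hydrogen; C4 bears the methylene carbon C9; and the methyl group sits on C7, a carbon of the new double bond.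

Barriers from the separated molecules, in electronic energy, in the gas phase, on geometries optimised at B3LYP-D3(BJ)/def2-SVP. Between B3LYP-D3(BJ)/def2-SVP and B3LYP-D3(BJ)/def2-TZVP this step's barrier moves by +4.6 kcal/mol: from 13.9 kcal/mol to 18.5 kcal/mol. That move has a median of +3.8 kcal/mol in its class (153 steps computed alike) and runs from +3.0 kcal/mol to +4.5 kcal/mol in eight of ten: this step lies over the upper end of that span. What to allow for on a next step of this class computed alike: 0.8 kcal/mol around the barrier at B3LYP-D3(BJ)/def2-SVP with the class's median added, as in eight of ten or more of these steps. For this step too the sum came within the allowance: 17.7 kcal/mol, 0.8 kcal/mol from its barrier at B3LYP-D3(BJ)/def2-TZVP; the allowance is the longer of the span's two sides, so a step beyond the span's nearer end can still lie within the allowance; taken as it is, the barrier at B3LYP-D3(BJ)/def2-SVP misses that at B3LYP-D3(BJ)/def2-TZVP by 4.6 kcal/mol; this step is itself among the 153 steps counted.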